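What happens, bond by bond, in the step `C[C:6](C)=[C:8](C)[CH3:9].[NH:5]=[CH2:2]>>C[C:6](C)([CH2:2][NH2:5])[C:8](C)=[CH2:9]`, and what does the calculation give for its barrier, alone and among steps of its own kind?

C6-C2 and N5-H9 have to be made, and C9-H9 has to be broken. Steps of two public data sets, computed anew, with the same pattern of forming, breaking and order-changing bonds between the same elements make up its class.

One reactant, `C[C:6](C)=[C:8](C)[CH3:9]`, is tetramethylethylene, an alkene with its double bond between C6 and C8 and four methyl groups on those two carbons. C6 bears two methyl groups. C8 bears one methyl group and C9, itself a methyl carbon, which holds H9 among its three hydrogens. The other reactant, `[CH2:2]=[NH:5]`, is methanimine: C2 is a methylene carbon with two hydrogens, doubly bonded to N5, and N5 carries one hydrogen. C2 has no substituent beyond its two hydrogens, and N5 none beyond its hydrogen, so every carbon substituent of the step stands on the alkene, at C6 and C8. Every atom in the two reactants is carbon or hydrogen except N5, and no formal charge is drawn.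

In the same step, C6-C2 forms between the alkene carbon C6 and the imine carbon C2, and H9 passes from C9 to N5: C9-H9 breaks and N5-H9 forms. C6-C8 drops to a single bond, C8-C9 rises to a double bond, and C2-N5 drops to a single bond. At the saddle point the reacting atoms C6, C8, C9, H9, N5 and C2 form a ring of six atoms.

The product, `[CH2:9]=[C:8](C)[C:6](C)(C)[CH2:2][NH2:5]`, is a primary amine: C6 is now a quaternary carbon bearing two methyl groups, C8 and C2, C9 is a terminal methylene on C8, and N5 bears two hydrogens, the former H9 one of them.

Electronic energies in the gas phase, barriers from the separated molecules; both levels on geometries from B3LYP-D3(BJ)/def2-SVP. 27.3 kcal/mol at B3LYP/def2-SVP, 19.5 kcal/mol at B3LYP-D3(BJ)/def2-SVP: this step's barrier moves by -7.8 kcal/mol between the two. That move has a median of -6.9 kcal/mol in its class (52 steps computed alike) and runs from -8.7 kcal/mol to -5.7 kcal/mol in eight of ten: this step lies inside that span. What to allow for on a next step of this class computed alike: 1.8 kcal/mol around the barrier at B3LYP/def2-SVP with the class's median added, as in eight of ten or more of these steps. On this step itself 27.3 kcal/mol with the median added gives 20.4 kcal/mol, 0.9 kcal/mol from the 19.5 kcal/mol at B3LYP-D3(BJ)/def2-SVP: within that allowance; without the median added the miss is 7.8 kcal/mol; this step is itself among the 52 steps counted.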